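In `Fc1cccc(/[CH:3]=[S+:6]/[O-:2])c1.FC(F)(F)[C:1]#[CH:9]>>Fc1cccc([C@@H:3]2[S:6][O:2][CH:9]=[C:1]2C(F)(F)F)c1`, which bonds between the labelled atoms have to be made and broken?

As drawn, from left to right, this step is a 1,3-dipolar cycloaddition of a sulfine (a thiocarbonyl oxide) to an alkyne. This sulfine has two forms, and this step starts from the one with the larger group on carbon across from the oxygen; its barrier and reaction energy count from that form alone.

Two bonds have to be made: C3-C1 joins the sulfine carbon to the alkyne carbon that bears the trifluoromethyl group, and O2-C9 joins the sulfine oxygen to the alkyne carbon that bears a hydrogen. C3-S6, drawn double in the sulfine, drops to a single bond, and C1-C9, drawn triple in the alkyne, is drawn double in the product. The sulfine is a chain of three atoms: C3 carries a hydrogen and a phenyl ring with fluorine in the meta position, S6 has a formal positive charge, and O2 has a formal negative charge. The alkyne is terminal, with C9 as its end carbon. In the product, S6 and O2 carry no formal charge. The product is a five-membered ring, in the order C3, S6, O2, C9, C1. C3 has four different neighbours there, a hydrogen, the fluorophenyl ring, S6 and C1, and it is a stereocentre, drawn with one configuration.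

Each barrier stands above the separated molecules; the level is B3LYP-D3(BJ)/def2-SVP throughout, and the kind of energy is electronic; no structure was relaxed in a solvent model: each such model acts on the gas-phase geometries as they are. The barrier of this step is 4.7 kcal/mol in the gas phase, 7.8 kcal/mol in a conductor-like polarizable continuum model of acetonitrile; that makes a shift of +3.1 kcal/mol. Across the 695 steps counted in this class, eight of ten shifts lie from +1.5 kcal/mol to +4.2 kcal/mol, around a median of +3.1 kcal/mol; this step is one of the counted; it lies within that span. Where a further step of this class comes in, add 3.1 kcal/mol to its barrier in the gas phase to estimate the one in the conductor-like model of acetonitrile; that estimate has a margin of 1.6 kcal/mol (so far does the span reach from its median); that margin is on the change of medium alone; more than half of the median shift is margin here (1.6 kcal/mol of 3.1 kcal/mol): the direction carries to a further step, the size much less so. Put to this step, the rule gives 4.7 kcal/mol plus 3.1 kcal/mol, or 7.8 kcal/mol: to the tenth the barrier computed in the conductor-like model of acetonitrile; with nothing added the gap would be 3.1 kcal/mol. The def2-SVP basis is too small for the bonds of oxidised sulfur. This step's gas-phase barrier is better taken from ωB97M-V/def2-TZVP, which on the same geometries gives 14.8 kcal/mol.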